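What does the barrier of this step read in two kinds of calculation, and what can I carry from it to a next step of its class?

Start with the groups on the reacting atoms in `C[C:3](C)([OH:7])[C@H:6](N)[C:8](N)=O>>C[C:3](C)=[CH:6]N.N[C:8](=O)[OH:7]`: C3 bears two methyl groups and the hydroxyl oxygen O7, its neighbour C6 bears an amino group and one hydrogen, and C8, joined to C6, is the carbonyl carbon of a primary amide. A carbon-oxygen bond forms, a carbon-carbon bond breaks, a carbon-oxygen bond breaks and a carbon-carbon single bond becomes a double bond: this step and the other members of its class, steps that start from one molecule, taken from two public data sets and computed anew, share this pattern of bonds. The sorting looks at the changing bonds and at which of them share an atom, at nothing beyond in the molecule; the members hold up to 10 non-hydrogen atoms.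

The reactant is one open-chain molecule, an amino amide with a tertiary alcohol at C3 and a stereocentre at C6. O7 passes from C3 to C8: C3-O7 breaks and C8-O7 forms. C6-C8 breaks in the same step, and that cut splits the chain into two molecules. The reacting atoms C3, C6, C8 and O7 form a ring of four atoms at the saddle point. One product is an enamine: C3-C6 rises to a double bond, with the two methyl groups on C3 and the amino group on C6. The other is carbamic acid, in which C8 bears O7 as a hydroxyl group beside its carbonyl oxygen and its amino group.

On geometries from B3LYP-D3(BJ)/def2-SVP throughout: electronic energies in the gas phase, with barriers from the minimum at the reactant end of the path. This step's barrier reads 75.7 kcal/mol at M06-2X/def2-TZVP and 73.5 kcal/mol at ωB97M-V/def2-TZVP, a move by -2.2 kcal/mol. Among the 343 steps of its class computed alike the median move is -2.2 kcal/mol; between -3.1 kcal/mol and -0.5 kcal/mol lie eight of ten: this step lies inside that span. What carries over to a next step computed alike is the barrier at M06-2X/def2-TZVP plus the class's median, with an allowance of 1.7 kcal/mol, as an estimate of the barrier at ωB97M-V/def2-TZVP: it held in eight of ten or more of these steps. Left as it stands, this step's 75.7 kcal/mol at M06-2X/def2-TZVP lies 2.2 kcal/mol from its barrier at ωB97M-V/def2-TZVP; adding the median gives 73.5 kcal/mol and leaves 0.0 kcal/mol: within the allowance. This step belongs to the 343 steps counted.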